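I start with the bonds that change, and I put the step in front of me. `[Rh+2:4]<-1<-2<-3<-4(<-[n:6]5c6N(S(N=C(c6ncc5-c5cccc[cH:5]5)NN)(=O)=O)C)([O:2]C(=[O:1])C)<-[cH]5[cH]4[cH]3[cH]2[cH-]15>>[Rh+2:4]<-1<-2<-3<-45(<-[O:2]=C([OH:1])C)(<-[cH]6[cH-]4[cH]3[cH]2[cH]61)<-[n:6]1c(-c2[c:5]5cccc2)cnc2C(NN)=NS(=O)(=O)N(C)c21` By the drawing, Rh4-C5 and H5-O1 form, and C5-H5 breaks. What happens here is a carbon-hydrogen cleavage at rhodium in which a bound carboxylate takes the hydrogen. Before I read any value, I want to know where my values come from. A neural network potential named OrbMol v2 gave the energies and structures. Now I read the metal. The ligands of Rh4 at the start include cyclopentadienyl and acetate. The cyclopentadienyl ring sits on Rh4 through all of its ring carbons, in both drawings. The acetate holds Rh4 through O2, and O1 is its carbonyl oxygen. Rh4 also carries N6, a ring nitrogen of a pyrazine. That pyrazine is fused to a six-membered ring holding a sulfonyl group, a nitrogen with a methyl group, and a carbon with a hydrazinyl group. On the pyrazine carbon next to N6 sits a phenyl ring. C5 is a phenyl carbon next to the point of attachment, and it carries H5. In the end drawing, Rh4, C5, two further carbons and N6 make a five-membered ring. The acetate has become acetic acid, still on Rh4 through O2, with the former H5 on O1.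

Does C5 already reach the metal? At the start C5 is within reach of Rh4, a contact that is not drawn. What charge do I carry? The whole holds one positive charge overall, with no counterion. How far does C5 travel toward Rh4? Rh4-C5 comes to 2.22 Å at the top of the barrier, against 2.55 Å in the starting form and 2.03 Å in the final form. Where is H5 along its path? C5-H5 is 1.08 Å in the starting form and 1.27 Å at the top of the barrier. H5-O1 is 1.40 Å at the top of the barrier and 0.98 Å in the final form. Does H5 travel in line between C5 and O1? The angle C5-H5-O1 measures 164° at the top of the barrier. Does Rh4 keep N6? Rh4-N6 stands at 2.10 Å at the top of the barrier, against 2.11 Å in the starting form and 2.10 Å in the final form. And O2? At the top of the barrier Rh4-O2 reads 2.08 Å; it is 2.02 Å in the starting form and 2.15 Å in the final form. How does the new ring sit at the metal? The angle N6-Rh4-C5 is 77° at the top of the barrier and 79° in the final form. The angle O2-Rh4-C5 measures 101° at the top of the barrier.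

I turn to the energies and check their level. OrbMol v2 approximates ωB97M-V/def2-TZVPD; a small network taught at that level on like steps corrected its electronic energies. I fix the frame before I read them. Values are gas-phase electronic energy, measured from the starting minimum. The step asks for a climb of 5.5 kcal/mol to the saddle point. The path was traced from one initial conformer. The second minimum sits 15.5 kcal/mol below the first. I keep two notes beside these values. Electronic energies contain no zero-point energy, and a hydrogen moves in this step. The start is the form with one carboxylate arm free, and the cost of reaching it from the chelate is not counted.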